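Start with what you can read off the drawing, the groups on and next to the reacting atoms: `COC(=O)[C@H:2]([CH3:6])[N+:3](C)(C)[O-:9]>>COC(=O)[CH:2]=[CH2:6].C[N:3](C)[OH:9]`. As drawn, from left to right, this step is a Cope elimination.

What sits at C2? You see one hydrogen, the methyl ester group, the methyl carbon C6 and the nitrogen N3, and the drawing marks C2 as a stereocentre. What sits at N3? You find two methyl groups, C2 and the oxygen O9, with a formal positive charge on N3 and a formal negative charge on O9. C6 carries three hydrogens, and one of them is named H6. The left side is a single molecule, the amine oxide `COC(=O)[C@H](C)[N+](C)(C)[O-]`.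

And on the right? You have two separate neutral molecules: methyl acrylate, `[CH2:6]=[CH:2]C(=O)OC`, and dimethylhydroxylamine, `C[N:3](C)[OH:9]`. What is new on the product side? The H6-O9 bond forms, and H6 passes from C6 to O9. What is gone? The H6-C6 bond breaks, the C2-N3 bond breaks, and the stereocentre at C2 is lost. C6-C2 rises to a double bond, with C6 as its methylene end.

One set of geometries, optimised at B3LYP-D3(BJ)/def2-SVP, serves both levels; all energies are electronic energies in the gas phase; each reaction energy is taken between the separate, relaxed molecules of the two sides. This step's reaction energy reads 5.7 kcal/mol at B3LYP-D3(BJ)/def2-SVP and 3.0 kcal/mol at B3LYP-D3(BJ)/def2-TZVP; the shift is -2.7 kcal/mol. In this class, with 61 steps counted, the shift has a median of -3.0 kcal/mol, eight of ten from -4.3 kcal/mol to -2.0 kcal/mol; this step, one of those counted, lies inside that span. On a further step of the class, take 3.0 kcal/mol off its reaction energy at B3LYP-D3(BJ)/def2-SVP to estimate the one at B3LYP-D3(BJ)/def2-TZVP; the margin is 1.3 kcal/mol, as far as that span reaches from the median; it is the shift's spread that the margin measures: how near either level comes to the true value is another matter. Applied to this step, the rule turns 5.7 kcal/mol into 2.7 kcal/mol (less 3.0 kcal/mol), where B3LYP-D3(BJ)/def2-TZVP gives 3.0 kcal/mol; 0.3 kcal/mol apart, inside the margin.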